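How far along its path does the saddle point of this step lie, and does the step go with the others of its class?

Let us begin with the groups on and beside the reacting atoms, keeping the drawn reaction in view: `CC(=O)OC[C:5]1=[CH:9][CH:1]=[CH:3][C@@H:2]1[SiH3:6]>>CC(=O)OC[C@@:5]1([SiH3:6])[CH:9]=[CH:1][CH:3]=[CH:2]1`. On the left, C2 carries the silyl group, which is Si6 with its three hydrogens, and also one hydrogen of its own. Its ring neighbour C5 carries no hydrogen. It bears the side chain, a methylene carbon tied through an oxygen to an acetyl group, which makes that chain an acetate ester.

As drawn, from left to right, this step is a [1,5]-sigmatropic shift of a silyl group around a cyclopentadiene ring.

Now walk round the ring. It has five carbons in both molecules: C5, C9, C1, C3 and C2, in that order, with C2 joined back to C5. In the reactant, the double bonds are C5-C9 and C1-C3, and C2 is the one ring atom that has no double bond.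

Next, look at silicon. Si6 leaves C2 and goes to the adjacent ring atom: Si6-C5 forms and Si6-C2 breaks. That is one bond formed and one broken, and Si6 belongs to both of them. C2 and C5 stay bonded to each other throughout, as drawn.

The ring's double bonds change places as well. C5-C9 drops to a single bond, and so does C1-C3. C9-C1 rises to a double bond, and so does C2-C3.

Read the right-hand structure in the same way. C5 now holds the silyl group and the side chain on the same carbon, and it is the ring atom with no double bond. C2 keeps its one hydrogen and now stands in a double bond to C3. C9, C1 and C3 each carry one hydrogen on both sides of the arrow. The atoms of the side chain appear in none of the changes, so the ester group stays as it is drawn.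

The bonds to watch along the path are therefore the two bonds to silicon and the four ring bonds.

At B3LYP-D3(BJ)/def2-SVP in the gas phase: electronic energies, counted from the minimum at the reactant end of the path; a bond's progress is the share made of its change in Wiberg bond order between the path's two ends.

16.5 kcal/mol up to the saddle point, +3.6 kcal/mol from end to end of the path.

At the saddle point Si6-C5 measures 2.15 Å (bond order 0.45) and Si6-C2 measures 2.20 Å (bond order 0.38).

There the two forming and breaking bonds have come 55% of their way on the mean; in its class, 152 steps computed alike, the median is 51% and eight of ten lie between 49% and 54%: this step lies at the upper edge of that span, within a point of its end.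

Cut in two at their median reaction energy, +1.4 kcal/mol, these steps part so: the half with the lower reaction energies has its saddle points at a median of 50%, the other half at 52%: in this class the bonds have come less far at the saddle points of the steps with the lower reaction energies; this step is of the half with the higher reaction energies.

Three classes, computed alike and ordered by their median reaction energies, each with that median and, behind it, the median of how far the bonds have come at its saddle points: 118 steps of the kind a 1,3-dipolar cycloaddition of a nitrile oxide to an alkyne: -76.2 kcal/mol, 18%; 90 steps of the kind a Wolff rearrangement: -23.2 kcal/mol, 40%; this step's own class, 152 steps: +1.4 kcal/mol, 51%.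

A next step of this step's class has 3 points to allow for around the class's median: eight of ten or more of its steps keep within that; less far the lower that next step's reaction energy. At the more reliable ωB97M-V/def2-TZVP the median reaction energy for the Wolff rearrangement would be about -33 kcal/mol in place of -23.2 kcal/mol.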